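What can be read off the drawing before any number is asked for? The reactant is `[H]/N=[CH:5]\[CH:2](C)[C:8](O)=[O:1]`. C2 carries a methyl group, the imine carbon C5 and the carboxyl carbon C8. C8 bears a hydroxyl group and is doubly bonded to O1. C5 is doubly bonded to a nitrogen that carries a hydrogen. The product is `[H]/N=[CH:5]\[O:1]/[C:8](O)=[CH:2]/C`. In it C5 is bonded to O1 and is no longer attached to C2. So C5-O1 forms and C5-C2 breaks. C8-C2 rises to a double bond, and C8-O1 drops to a single bond. The reacting atoms C5, C2, C8 and O1 make a ring of four atoms at the transition state.

What would one expect from these structures alone? The forecaster reasoned that the migrating carbon must bridge C2 and O1 while keeping overlap with both. It reasoned that such a four-membered arrangement could not be well stabilised, and it expected the neighbouring groups to give scant help. The barrier should therefore be high, in the forecaster's view. The forecaster thought that C5-C2 would have to weaken before O1 could attack C5, so that the breaking bond would change ahead of the forming one. The forecaster judged that the product should lie above the reactant, and it concluded that the transition state would sit late. It expected a single continuous stage with no intermediate.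

Before any of this is tested, two conventions have to be known. On the energies, what follows is electronic energy at B3LYP-D3(BJ)/def2-SVP in the gas phase wherever nothing else is named, with each barrier counted from the minimum at the reactant end of the path. On the bonds, by bond order is meant the Wiberg bond order in the IAO basis, by charge the IAO charge.

Where do C5, C2 and O1 stand once the bond changes are in progress, and what has been paid by then? In the calculation, 24% into the stretch of the path in which the bonds change, the electronic energy at B3LYP-D3(BJ)/def2-SVP in the gas phase stands at 45.2 kcal/mol above the minimum at the reactant end of the path; C5-O1 is 2.19 Å long (bond order 0.08), C5-C2 is 1.91 Å long (0.76).

How high is the top? The path passes over a barrier in electronic energy above the minimum at the reactant end of the path at B3LYP-D3(BJ)/def2-SVP in the gas phase that comes to 71.8 kcal/mol. A second level on the same geometry yields a barrier in electronic energy above the minimum at the reactant end of the path at ωB97M-V/def2-TZVP//B3LYP-D3(BJ)/def2-SVP in the gas phase that comes to 74.5 kcal/mol. As for the height, the blind forecast of 55.0 kcal/mol for the barrier in electronic energy above the minimum at the reactant end of the path at B3LYP-D3(BJ)/def2-SVP in the gas phase lies 16.8 kcal/mol under the calculated value.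

Where on the stretch does that top lie? Here the transition state comes at 59% of the stretch of the path in which the bonds change. The blind forecast that the transition state would be late does not hold: judged by how far the bond changes have come, the transition state is central.

What can be said about the two bonds at C5 relative to each other? The calculation finds that C5-C2 reaches half of its change at 49% of the stretch of the path in which the bonds change, while C5-O1 reaches half of its change at 63% of that stretch. Concerning the sequence, the blind forecast that C5-C2 would change before C5-O1 along the path has the numbers leaning in its favour: they put C5-C2 ahead, though not by enough on every measure for a firm call.

Is there any pause along the way? On the form of the path, the forecast that the path would run in one stage holds: the path runs in one stage.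

What remains to look at is the product end, where C5 ought to be asked about once again: its distance to O1, its distance to C2, and the energy at that place. At the close, 99% into the stretch of the path in which the bonds change, the electronic energy at B3LYP-D3(BJ)/def2-SVP in the gas phase stands at 45.4 kcal/mol above the minimum at the reactant end of the path; C5-O1 is 1.43 Å long (bond order 0.90), C5-C2 is 2.52 Å long (0.03).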